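I start with what is drawn. One partner is `CC(=O)[N-:1][N+:5](C)=[CH2:6]`. Its N1 carries a formal negative charge and an acetyl group. Its N5 carries a formal positive charge and a methyl group, and it is doubly bonded to the methylene carbon C6. The three atoms N1, N5 and C6 sit in a row.

The other partner is `CC(=O)N[CH:8]=[CH2:4]`. Here C8 is doubly bonded to the methylene carbon C4. C8 also bears the nitrogen of an acetamide group. C4 bears only hydrogens.

The product is `CC(=O)N[C@H:8]1[N:1](C(C)=O)[N:5](C)[CH2:6][CH2:4]1`. I count its ring: five members, two nitrogens and three carbons. I trace how it is made. C6-C4 forms, joining the two methylene ends. N1-C8 forms, joining the acylated nitrogen to the carbon with the acetamide group. C6-N5 drops to a single bond. C4-C8 drops to a single bond. The formal charges on the two nitrogens are gone in the product. C8 is now a stereocentre. The transition state has the endo shape.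

I put my questions. How many stages does the path have? Where on it does the transition state lie? How high is the climb? Where do C6-C4 and N1-C8 stand at either end of the walk?

I need conventions. On bonding, the bond orders are of Wiberg's kind, in the IAO basis and the charges are IAO charges. On energy, energies are given in electronic energy at B3LYP-D3(BJ)/def2-SVP in the gas phase, unless something else is named, and a barrier is counted from the complex of the two partners.

I take the count of stages. In the calculation, the path has a single stage.

Now I walk from the reactant end. I look at the two gaps that must close, from C6 to C4 and from N1 to C8. The computed path shows that at 3% of the stretch of the path in which the bonds change the electronic energy at B3LYP-D3(BJ)/def2-SVP in the gas phase is 2.8 kcal/mol above the complex of the two partners, with C6-C4 at 2.90 Å (bond order 0.06), N1-C8 at 2.63 Å (0.05).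

Next I look for the top. On its place, the transition state lies at 37% of the stretch of the path in which the bonds change. The same matter, taken from the bonds: judged by how far the bond changes have come, the transition state is early.

Now its height. The saddle point stands for a barrier of 6.5 kcal/mol in electronic energy above the complex of the two partners at B3LYP-D3(BJ)/def2-SVP in the gas phase. On the same geometries the second method gives a barrier of 10.7 kcal/mol in electronic energy above the complex of the two partners at ωB97M-V/def2-TZVP//B3LYP-D3(BJ)/def2-SVP in the gas phase.

I go over the top and ask where each new bond reaches its midpoint. For the carbon-carbon contact, C6-C4 is half changed at 47% of the stretch of the path in which the bonds change. For the nitrogen-carbon contact, N1-C8 is half changed at 64% of that stretch.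

One point remains, on the product side. I look once again at the two new ring bonds and at the energy beside them. There, at 76% of the stretch of the path in which the bonds change the electronic energy at B3LYP-D3(BJ)/def2-SVP in the gas phase is 16.9 kcal/mol below the complex of the two partners, with C6-C4 at 1.66 Å (bond order 0.91), N1-C8 at 1.98 Å (0.59).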